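`CCC[N+:4]([B-:6](Cl)(Cl)[CH2:7][CH:2]=[CH2:9])=[CH2:8]>>CCC[N:4]([B:6](Cl)Cl)[CH2:8][CH2:9][CH:2]=[CH2:7]`

`CC(C)(C)[N+:4]([B-:6](Cl)(Cl)[CH2:7][CH:2]=[CH2:9])=[CH2:8]>>CC(C)(C)[N:4]([B:6](Cl)Cl)[CH2:8][CH2:9][CH:2]=[CH2:7]`

Read from left to right, both reactions drawn here are of one class: each is a transfer of the allyl group from boron to the imine carbon within the adduct of an allylborane with an imine, over a ring of six, giving an aminoborane.

Same in both: the six reacting atoms and everything on them except one group. Each reactant is a boron-nitrogen adduct with a plus charge on N4 and a minus charge on B6. B6 carries two chlorines and the allyl group, bonded through C7, with C2 in the middle and C9 as its terminal methylene. N4 is double-bonded to the methylene carbon C8. Counting round, B6, N4, C8, C9, C2 and C7 make up the ring of six. In both reactions C9-C8 forms and C7-B6 breaks, in the same step. C9-C2 drops to a single bond, C2-C7 rises to a double bond, and N4-C8 drops to a single bond. The one change is the group on N4: a straight propyl chain in the propyl member, and in the tert-butyl member a tert-butyl group, whose attached carbon carries three methyl groups. It stands directly on N4, a ring atom bonded to both C8, where the new bond forms, and B6, where a bond breaks. Each product is a neutral aminoborane: N4 holds B6 with its two chlorines, the propyl or tert-butyl group, and a four-carbon chain running C8, C9, C2, C7, with its double bond between C2 and C7.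

At 1.0 kcal/mol or less a gap counts as too close to call; the numbers compared are barriers at B3LYP-D3(BJ)/def2-SVP in the gas phase; a barrier means, for both members, the height above the reactant at its lowest located minimum; no structure is optimised anew for the other kind of energy: geometries and harmonic frequencies are those of B3LYP-D3(BJ)/def2-SVP; a zero-point-corrected energy holds the electronic energy and the zero-point energy of the harmonic vibrations. The members are compared by their boat transition states, and the chair ones are left out.

In electronic energy one finds a barrier of 13.8 kcal/mol for the propyl member and of 16.1 kcal/mol for the tert-butyl member, a gap of 2.3 kcal/mol with the propyl member as the lower.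

In the zero-point-corrected energy the calculation gives 13.6 kcal/mol for the propyl member and 16.1 kcal/mol for the tert-butyl member; the gap is 2.5 kcal/mol, and the lower barrier is the propyl member's.

With the change of the kind of energy the propyl member's barrier moves by -0.2 kcal/mol and the tert-butyl member's by 0.0 kcal/mol; the tert-butyl member's barrier less the propyl member's makes a gap of +2.3 kcal/mol before the change and of +2.5 kcal/mol after, a move of 0.2 kcal/mol.

With 182 pairs of 134 reactions of this class counted, a barrier's move has a median size of 0.3 kcal/mol, a gap's move one of 0.1 kcal/mol, and eight of ten gaps move by no more than 0.2 kcal/mol; of the 117 pairs whose gap is called in electronic energy, the order in the zero-point-corrected energy is the same in 113, the reverse in none and too close to call in 4; the class's count takes in this pair too.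

With a further pair of the class in view, the estimate of the gap in the zero-point-corrected energy is the gap in electronic energy, to within 0.2 kcal/mol in eight cases of ten; the barriers themselves move at least twice as far: 0.3 kcal/mol in the median against 0.1 kcal/mol; these numbers leave aside how near the harmonic treatment comes to the truth.

The gap of this pair moves by 0.2 kcal/mol, which lies within the 0.2 kcal/mol that covers eight cases of ten; the pair's order holds: the propyl member has the lower barrier in electronic energy and in the zero-point-corrected energy.

How often such an estimate holds was counted on some computed cases of the class; for further cases it may hold less often.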